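The bonds to be made and broken stand in the reaction as drawn: `C[c:8]1[n:9][n:6][cH:4][n:1][n:5]1.CO[C:2]#[CH:7]>>CO[C:2]1=[CH:7][C@:8]2(C)[N:9]=[N:6][C@H:4]1[N:1]=[N:5]2`. As drawn, from left to right, this step is a Diels-Alder reaction of an azine with an alkyne. Two bonds form, both between carbons: C8-C7 and C4-C2. No bond breaks as drawn, and the other changes are changes of order. On the left, `C[c:8]1[n:9][n:6][cH:4][n:1][n:5]1` is a methyl-substituted tetrazine, a six-membered ring of four nitrogens and two carbons, with each carbon flanked by two nitrogens. Its partner `[CH:7]#[C:2]OC` is methoxyacetylene, a terminal alkyne. On the right, `CO[C:2]1=[CH:7][C@:8]2(C)[N:9]=[N:6][C@H:4]1[N:1]=[N:5]2` is a single bicyclic molecule that holds every atom of both reactants. C8 and C4 are its two bridgeheads, and three two-atom bridges join them: C7-C2, N9-N6 and N5-N1. The triple bond C7-C2 drops to a double bond. N5-N1 and N9-N6 each rise to a double bond. C8-N5, C8-N9, N1-C4 and N6-C4 each drop to a single bond. C8 carries the methyl group and C4 a hydrogen; C2 carries the methoxy group through its oxygen, and C7 a hydrogen. The comparison is of electronic energies in the gas phase; each reaction energy is taken between the separate, relaxed molecules of the two sides; both levels are run on one set of geometries, from B3LYP-D3(BJ)/def2-SVP. From B3LYP/def2-SVP to B3LYP-D3(BJ)/def2-SVP this step's reaction energy goes from -40.5 kcal/mol to -48.0 kcal/mol, a shift of -7.5 kcal/mol. Within the class, over 182 counted steps, the median shift is -8.8 kcal/mol and eight of ten fall between -11.0 kcal/mol and -6.9 kcal/mol; this step, one of those counted, lies inside that span. With a further step of this class in hand, the estimate of the reaction energy at B3LYP-D3(BJ)/def2-SVP is the value at B3LYP/def2-SVP less 8.8 kcal/mol, usually to within 2.2 kcal/mol, as far as that span reaches from the median; what the margin covers is the shift's spread among the counted steps, not the error of either level. For this step the rule yields -40.5 kcal/mol less 8.8 kcal/mol, that is -49.3 kcal/mol; at B3LYP-D3(BJ)/def2-SVP the calculation gives -48.0 kcal/mol; the difference, 1.3 kcal/mol, is inside the margin; if the 8.8 kcal/mol is left out, the gap comes to 7.5 kcal/mol.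

How often such an estimate holds was counted on some computed cases of the class; for further cases it may hold less often.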